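Question: for the addition of `[O-:5][N+:9]#[C:3]Br` to `[CH2:4]=[CH:6]C(=O)C(C)C`, how high is the barrier, and how does the number depend on the level at which the energy is evaluated?

Answer. Two bonds have to be made, C3-C6 and O5-C4, and as drawn none has to be broken outright. With its atoms labelled, the step is `Br[C:3]#[N+:9][O-:5].CC(C)C(=O)[CH:6]=[CH2:4]>>CC(C)C(=O)[C@@H:6]1[C:3](Br)=[N:9][O:5][CH2:4]1`. In `Br[C:3]#[N+:9][O-:5]` the carbon C3 carries the bromine and is joined by a triple bond to N9, which carries the oxygen O5. In `CC(C)C(=O)[CH:6]=[CH2:4]` the carbon C6 sits next to the ketone group and C4 is the methylene end of the alkene. Carbon meets carbon in the new bond C3-C6, and the oxygen meets the methylene end in the new bond O5-C4. Within the two partners, C3-N9 drops to a double bond and C6-C4 drops to a single bond. The product `CC(C)C(=O)[C@H:6]1[CH2:4][O:5][N:9]=[C:3]1Br` holds a ring of five members, with the bromine still on C3 and the ketone group still on C6.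

At the saddle point the reacting atoms form a ring of five atoms, and the ketone's carbonyl group is s-cis to the reacting double bond C6-C4. The saddle point and the minima on both sides were optimised at B3LYP-D3(BJ)/def2-SVP in the gas phase; every other level named below is a single point on those geometries.

What is open is this. How high is the barrier at the level of the geometries? What does each of the other levels give? Which way does each one shift the number, and by how much?

A convention comes before any energy: unless something else is named, an energy here is an electronic energy at B3LYP-D3(BJ)/def2-SVP in the gas phase, and a barrier is counted from the separated molecules.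

For the barriers, with the saddle point and the minima on both sides kept as optimised at B3LYP-D3(BJ)/def2-SVP, the barrier in electronic energy above the separated molecules in the gas phase comes to 3.4 kcal/mol at B3LYP-D3(BJ)/def2-SVP, 8.9 kcal/mol at B3LYP/6-31G(d), 1.1 kcal/mol at B3LYP-D3(BJ)/6-31G(d) and 5.6 kcal/mol at PBE0-D3(BJ)/def2-TZVP.

The reaction energies go in the same order of levels. At the level of the geometries the calculation gives a -48.5 kcal/mol reaction energy in electronic energy between the separate, relaxed molecules of the two sides at B3LYP-D3(BJ)/def2-SVP in the gas phase. The next level yields a -46.5 kcal/mol reaction energy in electronic energy between the separate, relaxed molecules of the two sides at B3LYP/6-31G(d)//B3LYP-D3(BJ)/def2-SVP in the gas phase. Then comes a -53.7 kcal/mol reaction energy in electronic energy between the separate, relaxed molecules of the two sides at B3LYP-D3(BJ)/6-31G(d)//B3LYP-D3(BJ)/def2-SVP in the gas phase. The remaining level returns a -53.4 kcal/mol reaction energy in electronic energy between the separate, relaxed molecules of the two sides at PBE0-D3(BJ)/def2-TZVP//B3LYP-D3(BJ)/def2-SVP in the gas phase.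

Now the shifts of the barrier, level by level. Set against B3LYP-D3(BJ)/def2-SVP, B3LYP/6-31G(d)//B3LYP-D3(BJ)/def2-SVP raises the barrier, counted from the separated molecules, by 5.5 kcal/mol, both in electronic energy in the gas phase. Set against B3LYP-D3(BJ)/def2-SVP, B3LYP-D3(BJ)/6-31G(d)//B3LYP-D3(BJ)/def2-SVP lowers the barrier, counted from the separated molecules, by 2.2 kcal/mol, both in electronic energy in the gas phase. Set against B3LYP-D3(BJ)/def2-SVP, PBE0-D3(BJ)/def2-TZVP//B3LYP-D3(BJ)/def2-SVP raises the barrier, counted from the separated molecules, by 2.3 kcal/mol, both in electronic energy in the gas phase.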